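`COC(=O)CC[C:1](=[O:6])[CH2:9][SiH3:2]>>COC(=O)CC[C:1]([O:6][SiH3:2])=[CH2:9]`

`c1ccc(C[C:1](=[O:6])[CH2:9][SiH3:2])nc1>>c1ccc(C[C:1]([O:6][SiH3:2])=[CH2:9])nc1`

Read from left to right, both reactions drawn here are of one class: each is a 1,3-shift of a silyl group from carbon to oxygen.

What stays the same in both reactions is the working end of the molecule: a ketone with carbonyl carbon C1 and oxygen O6, and on C1 a methylene carbon, C9, that carries the silyl group through Si2. The silicon changes partners from carbon to oxygen: Si2-O6 forms and Si2-C9 breaks. In the same step, C9-C1 rises to a double bond and C1-O6 drops to a single bond. On its other side, C1 holds a second methylene carbon in both molecules, and the one change sits on that carbon. In the (methoxycarbonyl)methyl member it carries another methylene that ends in a methyl ester. In the 2-pyridyl member it carries a six-membered pyridine ring, attached through the ring carbon next to the nitrogen. The changed group therefore sits on no reacting atom but on a neighbour of one: the second methylene stands between it and C1. As drawn, the ester and the ring keep all their bonds. Each product is a silyl enol ether, in which C1 holds O6 with its silyl group, the double bond to C9, and the side chain it started with.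

At 1.0 kcal/mol or less a gap counts as too close to call; one set of geometries, from B3LYP-D3(BJ)/def2-SVP, serves both levels; all barriers here are electronic energies in the gas phase; for either member a barrier is the height above the reactant at its lowest located minimum.

The barriers at B3LYP-D3(BJ)/def2-SVP are 32.2 kcal/mol for the (methoxycarbonyl)methyl member and 33.7 kcal/mol for the 2-pyridyl member: the two lie 1.5 kcal/mol apart, and the (methoxycarbonyl)methyl member has the lower barrier.

At B3LYP-D3(BJ)/def2-TZVP, the (methoxycarbonyl)methyl member has a barrier of 29.5 kcal/mol and the 2-pyridyl member one of 31.9 kcal/mol; between the two lies a gap of 2.4 kcal/mol, the (methoxycarbonyl)methyl member being the lower.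

The (methoxycarbonyl)methyl member's barrier moves by -2.7 kcal/mol from B3LYP-D3(BJ)/def2-SVP to B3LYP-D3(BJ)/def2-TZVP, the 2-pyridyl member's by -1.8 kcal/mol; with its sign, as the 2-pyridyl member's barrier less the (methoxycarbonyl)methyl member's, the gap reads +1.5 kcal/mol and then +2.4 kcal/mol: a move of 0.9 kcal/mol.

Over 196 counted pairs, made of 185 reactions of this class, a single barrier moves by a median of 1.6 kcal/mol, the gap of a pair by a median of 0.4 kcal/mol, signs left aside; eight of ten gaps stay within 0.7 kcal/mol; of the 127 pairs whose gap is called at B3LYP-D3(BJ)/def2-SVP, the order at B3LYP-D3(BJ)/def2-TZVP is the same in 115, the reverse in none and too close to call in 12; this pair is one of those counted.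

Turning to a further pair of the class, the gap at B3LYP-D3(BJ)/def2-TZVP is usually found within 0.7 kcal/mol of the gap at B3LYP-D3(BJ)/def2-SVP; a single barrier is another matter: its median move, 1.6 kcal/mol, is at least twice the gap's, 0.4 kcal/mol; how true either level is lies outside these numbers.

This pair's gap moves by 0.9 kcal/mol, beyond the allowance of 0.7 kcal/mol; the order of the two holds, with the (methoxycarbonyl)methyl member the lower at B3LYP-D3(BJ)/def2-SVP as at B3LYP-D3(BJ)/def2-TZVP.

How often such an estimate holds was counted on some computed cases of the class; for further cases it may hold less often.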